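At the reactant end of the path the ring of the reactant is whole. It has five members: two nitrogens, two carbons and one oxygen. The step as drawn runs `COC[n:4]1[n:1][c:2](-c2ccccc2)[o:7][c:9]1=O>>COC[N-:4][N+:1]#[C:2]c1ccccc1.O=[C:9]=[O:7]`. The step drawn here, read from left to right, is a loss of carbon dioxide from a 1,3,4-oxadiazol-2(3H)-one to a nitrile imine.

Reading the labels around the ring, N4 carries the methoxymethyl group and is bonded to N1 and to C9. N1 is bonded to C2, which bears the phenyl group. O7 bridges C2 and C9, and C9 also carries the carbonyl oxygen outside the ring. Two bonds of the ring break in the step as drawn: C2-O7 and N4-C9. Their loss sets free C9 with O7 and the carbonyl oxygen as carbon dioxide. The other fragment keeps the chain N4, N1, C2 with both substituents. As drawn, this fragment has a triple bond between N1 and C2, a positive formal charge on N1 and a negative formal charge on N4.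

Throughout, energies are given in electronic energy at B3LYP-D3(BJ)/def2-SVP in the gas phase, unless something else is named, and a barrier is counted from the minimum at the reactant end of the path. As for the bonds, the bond orders are of Wiberg's kind, in the IAO basis and the charges are IAO charges. The bonds to watch are C2-O7 and N4-C9. In the calculation, at 25% of the stretch of the path in which the bonds change the electronic energy at B3LYP-D3(BJ)/def2-SVP in the gas phase is 41.3 kcal/mol above the minimum at the reactant end of the path, with C2-O7 at 1.96 Å (bond order 0.55), N4-C9 at 1.47 Å (0.93).

Where does the transition state lie? The transition state lies at 53% of the stretch of the path in which the bonds change. The climb to the transition state comes out as a barrier of 52.2 kcal/mol in electronic energy above the minimum at the reactant end of the path at B3LYP-D3(BJ)/def2-SVP in the gas phase, next to a barrier of 57.8 kcal/mol in electronic energy above the minimum at the reactant end of the path at ωB97M-V/def2-TZVP//B3LYP-D3(BJ)/def2-SVP in the gas phase. The path has a single stage.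

How far have the two breaking bonds come at the transition state? The two breaking bonds have made 67% of their change in bond order at the transition state, on average: by that measure (under 40% early, over 60% late) it is late; where it lies on the way, in per cent of the stretch, is another measure. Do C2-O7 and N4-C9 change together or one after the other? Along the path N4-C9 lags behind C2-O7. For the two bonds separately, C2-O7 is half changed at 27% of the stretch of the path in which the bonds change, and N4-C9 is half changed at 58% of that stretch.

Beyond the transition state, the bonds to read again are C2-O7 and N4-C9. Here, at 99% of the stretch of the path in which the bonds change the electronic energy at B3LYP-D3(BJ)/def2-SVP in the gas phase is 45.9 kcal/mol above the minimum at the reactant end of the path, with C2-O7 at 2.96 Å (bond order 0.01), N4-C9 at 2.24 Å (0.14). At 99% of that stretch the path is not yet at its end: the energy there lies 5.1 kcal/mol above the minimum at the product end of the path. The step as a whole carries a 40.8 kcal/mol reaction energy in electronic energy between the minima at the two ends of the path at B3LYP-D3(BJ)/def2-SVP in the gas phase.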